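A sceptic starts with the only thing that needs no trust, the drawing: `C[C@@H:3]1[CH2:5][C@@H:10]2[CH:6]=[CH:7][C@H:9]1[CH:2]=[CH:11]2>>C[CH:3]=[CH2:5].[cH:10]1[cH:6][cH:7][cH:9][cH:2][cH:11]1`. C3 carries the methyl group and one hydrogen, and its neighbour C5 is a methylene carbon. C9 and C10 are the two bridgehead carbons, each with one hydrogen. C9 is bonded to C3 and C10 is bonded to C5, so the saturated bridge hangs between them. Each bridgehead also stands next to two alkene carbons: C7 and C2 on C9, C6 and C11 on C10. Which bonds must go? C10-C5 breaks and C9-C3 breaks, and as drawn nothing new forms between separate atoms. One of these two bonds ends at the carbon with the methyl group, the other at the methylene carbon. C3-C5 rises to a double bond in the alkene, and C10, C6, C7, C9, C2 and C11 end as the six carbons of benzene.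

As drawn, from left to right, this step is a retro-Diels-Alder loss of an alkene from a bicyclooctadiene to an arene.

The drawing stops there. How high is the saddle point on the way to those products, where do the two sides lie against each other, and how much of each answer belongs to the level that supplies it? The saddle point and the minima on both sides were optimised at B3LYP-D3(BJ)/def2-SVP, and every other level below is a single point on those structures. For the energies, the level is B3LYP-D3(BJ)/def2-SVP in the gas phase and the energies are given in electronic energy, unless something else is named; a barrier is counted from the reactant at its lowest located minimum.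

What separates the reactant from the saddle point? The calculation finds a 28.5 kcal/mol barrier in electronic energy above the reactant at its lowest located minimum at B3LYP-D3(BJ)/def2-SVP in the gas phase. The step as a whole carries a reaction energy in electronic energy between the separate, relaxed molecules of the two sides at B3LYP-D3(BJ)/def2-SVP in the gas phase that comes to -6.5 kcal/mol.

What is the barrier when only the basis set is changed? The answer is a 26.1 kcal/mol barrier in electronic energy above the reactant at its lowest located minimum at B3LYP-D3(BJ)/def2-TZVP//B3LYP-D3(BJ)/def2-SVP in the gas phase. Put as a shift, going from B3LYP-D3(BJ)/def2-SVP to B3LYP-D3(BJ)/def2-TZVP//B3LYP-D3(BJ)/def2-SVP, in electronic energy in the gas phase, lowers the barrier, counted from the reactant at its lowest located minimum, by 2.4 kcal/mol. The two sides now stand at a reaction energy in electronic energy between the separate, relaxed molecules of the two sides at B3LYP-D3(BJ)/def2-TZVP//B3LYP-D3(BJ)/def2-SVP in the gas phase that comes to -12.5 kcal/mol.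

And with a different functional, taken in two basis sets? Next comes a 34.4 kcal/mol barrier in electronic energy above the reactant at its lowest located minimum at M06-2X/6-31G(d)//B3LYP-D3(BJ)/def2-SVP in the gas phase. As a shift, going from B3LYP-D3(BJ)/def2-SVP to M06-2X/6-31G(d)//B3LYP-D3(BJ)/def2-SVP, in electronic energy in the gas phase, raises the barrier, counted from the reactant at its lowest located minimum, by 5.9 kcal/mol. Beside it stands a reaction energy in electronic energy between the separate, relaxed molecules of the two sides at M06-2X/6-31G(d)//B3LYP-D3(BJ)/def2-SVP in the gas phase that comes to 0.2 kcal/mol.

What does the second basis set for that functional give? The same structures yield a 32.6 kcal/mol barrier in electronic energy above the reactant at its lowest located minimum at M06-2X/6-311+G(d,p)//B3LYP-D3(BJ)/def2-SVP in the gas phase. Here going from B3LYP-D3(BJ)/def2-SVP to M06-2X/6-311+G(d,p)//B3LYP-D3(BJ)/def2-SVP, in electronic energy in the gas phase, raises the barrier, counted from the reactant at its lowest located minimum, by 4.1 kcal/mol. The step then carries a reaction energy in electronic energy between the separate, relaxed molecules of the two sides at M06-2X/6-311+G(d,p)//B3LYP-D3(BJ)/def2-SVP in the gas phase that comes to -2.7 kcal/mol.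

A third functional remains to be asked, on both counts. Its entry for the two sides is a reaction energy in electronic energy between the separate, relaxed molecules of the two sides at PBE0-D3(BJ)/def2-TZVP//B3LYP-D3(BJ)/def2-SVP in the gas phase that comes to -0.9 kcal/mol. For the saddle point the calculation has a 32.6 kcal/mol barrier in electronic energy above the reactant at its lowest located minimum at PBE0-D3(BJ)/def2-TZVP//B3LYP-D3(BJ)/def2-SVP in the gas phase. Against the starting level, going from B3LYP-D3(BJ)/def2-SVP to PBE0-D3(BJ)/def2-TZVP//B3LYP-D3(BJ)/def2-SVP, in electronic energy in the gas phase, raises the barrier, counted from the reactant at its lowest located minimum, by 4.1 kcal/mol.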